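Which bonds have to be made here, and which broken? You take them from the drawn reaction, `[CH2:1]=[S+:8][O-:5].C/[CH:2]=[CH:4]\C(F)(F)F>>C[C@H:2]1[O:5][S:8][CH2:1][C@H:4]1C(F)(F)F`. As drawn, from left to right, this step is a 1,3-dipolar cycloaddition of a sulfine (a thiocarbonyl oxide) to an alkene.

The new bonds are C1-C4 and O5-C2. What are the two molecules on the left? One is the sulfine `[CH2:1]=[S+:8][O-:5]`: C1 is a methylene end with two hydrogens, double-bonded to S8, and S8 carries the formal positive charge, while O5, its other neighbour, carries the formal negative one. The other is the alkene `C/[CH:2]=[CH:4]\C(F)(F)F`, a chain of four carbons with a cis double bond between C2 and C4. What sits on those two carbons? C2 bears a methyl group and one hydrogen, C4 a trifluoromethyl group and one hydrogen. On the right stands a single molecule, `C[C@H:2]1[O:5][S:8][CH2:1][C@H:4]1C(F)(F)F`, with a ring of five atoms that runs C1, S8, O5, C2, C4, and it carries no formal charges. And what is lost on the way there? C1-S8 drops to a single bond and C4-C2 drops to a single bond; neither link breaks. In the product, C2 and C4 are stereocentres, each with its hydrogen and its group.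

All energies are electronic energies in the gas phase; only the level of the energy changes: the geometries are those of B3LYP-D3(BJ)/def2-SVP; by reaction energy is meant the difference between the separate, relaxed molecules of the two sides. This step's reaction energy reads -41.4 kcal/mol at B3LYP/def2-SVP and -48.4 kcal/mol at B3LYP-D3(BJ)/def2-SVP: a shift of -7.0 kcal/mol. For this class (512 counted steps), the median shift is -9.6 kcal/mol, with eight of ten between -11.6 kcal/mol and -7.4 kcal/mol; this step, one of those counted, lies over that span. With a further step of this class in hand, take 9.6 kcal/mol off its reaction energy at B3LYP/def2-SVP to estimate the one at B3LYP-D3(BJ)/def2-SVP, give or take 2.2 kcal/mol, as far as that span reaches from the median; such a margin covers the move from one level to the other and says nothing of the error left at the second. For this step the rule yields -41.4 kcal/mol less 9.6 kcal/mol, that is -51.0 kcal/mol, against -48.4 kcal/mol at B3LYP-D3(BJ)/def2-SVP, a gap of 2.6 kcal/mol, outside the margin. A basis as small as def2-SVP describes oxidised sulfur poorly. With the geometries unchanged, a better level, ωB97M-V/def2-TZVP, gives this step a reaction energy of -38.5 kcal/mol.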